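Read from the drawing, `C[C:4]#[N+:8][C-:6](c1ccco1)[CH:7]=[CH2:1]>>C[C:4]1=[N:8][C:6](c2ccco2)=[CH:7][CH2:1]1` places a methyl group on C4, the carbon triply bonded to N8, and N8 carries the formal positive charge. N8 is also bonded to C6, which carries the formal negative charge. C6 bears a furan ring, attached through the ring carbon next to the ring oxygen. C6 also bears a vinyl group: C7, with one hydrogen, is bonded to C6 and doubly bonded to C1, the methylene end.

The step drawn here, read from left to right, is a 1,5-electrocyclisation of a C-vinyl nitrile ylide.

The new bond is C4-C1, which joins the carbon bearing the methyl group to the methylene end of the vinyl group. C4-N8 drops to a double bond. C7-C1 drops to a single bond. C6-C7 rises to a double bond. The product, `C[C:4]1=[N:8][C:6](c2ccco2)=[CH:7][CH2:1]1`, holds a new five-membered ring, and its drawing carries no formal charges. In it, C4 bears the methyl group and is bonded to C1, while C1 is a ring methylene.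

B3LYP-D3(BJ)/def2-SVP, gas phase, for energies, geometries and harmonic frequencies alike; in this class one molecule passes through the saddle point, and both barriers count from the reactant at its lowest located minimum. The energy that vibrations keep at absolute zero, the zero-point energy, differs between starting point and saddle point: that difference is added to the electronic barrier. This step's barrier: 11.6 kcal/mol in electronic energy, 11.1 kcal/mol with zero-point energy; the correction is -0.5 kcal/mol. Four in five of 73 counted steps of the class show a correction from -0.6 kcal/mol to -0.3 kcal/mol, median -0.5 kcal/mol; this step's correction lies inside that range. The rule to carry over: electronic barrier less 0.5 kcal/mol gives the barrier with zero-point energy, within 0.2 kcal/mol for at least four in five counted steps. For this step the median correction gives 11.1 kcal/mol, the computed barrier 11.1 kcal/mol: a gap of 0.0 kcal/mol, inside the margin.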